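Start with the groups around the reacting atoms, straight from the drawing: `[H]/N=[C:9](\N)[C:8](=C)C.N[NH2:5]>>C=[C:8](C)[NH:5]N.[H]/N=[CH:9]\N`. A carbon-hydrogen bond forms, a carbon-nitrogen bond forms, a carbon-carbon bond breaks and a hydrogen-nitrogen bond breaks: this pattern the step shares with the other members of its class, steps that start from two molecules, all from a public data set, all recomputed alike. For the class it counts which bonds change and which of them share an atom, nothing else in the molecules; no member has more than 10 non-hydrogen atoms. In the amidine, C9 carries a double bond to an imine nitrogen with its hydrogen, a single bond to an amino group, and a single bond to C8. C8 is the middle carbon of an isopropenyl group: it has a methyl group on it and a double bond to a methylene end. The partner is hydrazine, two nitrogens joined by a single bond, each with two hydrogens; N5 is one of those nitrogens and H5 is one of the hydrogens on it. C9-C8 breaks, which takes the isopropenyl group off the amidine carbon, and N5-H5 breaks on the hydrazine side. H5 ends up on C9 as the new C9-H5 bond, and N5 ends up on C8 as the new C8-N5 bond. At the saddle point, C9, C8, N5 and H5 make up a ring of four atoms. Two new molecules come out: formamidine, with the former H5 on C9, and a hydrazine whose N5 now bears the isopropenyl group through C8. On geometries from B3LYP-D3(BJ)/def2-SVP throughout: electronic energies in the gas phase, with barriers from the separated molecules. 68.7 kcal/mol at M06-2X/def2-TZVP, 69.1 kcal/mol at ωB97M-V/def2-TZVP: this step's barrier moves by +0.4 kcal/mol between the two. The 90 steps of its class computed alike show +0.6 kcal/mol in the median for that change, eight of ten between +0.1 kcal/mol and +1.1 kcal/mol: this step lies inside that span. To estimate the barrier at ωB97M-V/def2-TZVP of a next step computed alike, take its barrier at M06-2X/def2-TZVP, add the median of the class and keep 0.5 kcal/mol as allowance; eight of ten or more of the counted steps lay inside. Left as it stands, this step's 68.7 kcal/mol at M06-2X/def2-TZVP lies 0.4 kcal/mol from its barrier at ωB97M-V/def2-TZVP; once the median is added the distance is 0.2 kcal/mol (the sum: 69.3 kcal/mol): within the allowance. This step belongs to the 90 steps counted.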